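`[RhH2+:1]<-1<-2(<-[OH]C)(<-[P:4](CC[P:5]2(c2ccccc2)c2ccccc2)(c2ccccc2)c2ccccc2)<-[CH:3]([C@@]2(S[C@@H](n3c([nH]c(c(c3)C)=O)=O)C=C2)CO)=[CH2:6]1`

A: The organic partner is a vinyl group on the quaternary carbon of a dihydrothiophene ring, held side-on at Rh1 through C3 and C6; that ring also carries hydroxymethyl and, beside its sulfur, a thymine.

B: Show me the step.

A: `[RhH2+:1]<-1<-2(<-[OH]C)(<-[P:4](CC[P:5]2(c2ccccc2)c2ccccc2)(c2ccccc2)c2ccccc2)<-[CH:3]([C@@]2(S[C@@H](n3c([nH]c(c(c3)C)=O)=O)C=C2)CO)=[CH2:6]1>>[RhH+:1]<-1([C@@H:3]([CH3:6])[C@]2(CO)S[C@H](C=C2)n2c(=O)[nH]c(=O)c(C)c2)(<-[OH]C)<-[P:5](c2ccccc2)(c2ccccc2)CC[P:4]1(c1ccccc1)c1ccccc1`

B: What kind of step is it?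

A: As drawn, the step is an insertion of an alkene into one rhodium-hydrogen bond of a cationic dihydride.

B: What gave the figures?

A: The neural network potential OrbMol v2 provided both energies and geometries.

B: What sits on the metal?

A: In the starting complex Rh1 bears bis(diphenylphosphino)ethane and methanol. The whole bears a single positive charge overall, and the counterion was left out. At the start the alkene is already lined up with the bond from Rh1 to H1. One arrangement of the ligands was computed.

B: How far does the study reach?

A: This is one step of the cycle, from a complex taken as already formed.

B: A forecast came first; it saw the kind of step, the drawing and a short note on the start, and no number.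

A: The forecaster placed H1 on terminal C6 and left C3 on the metal as a secondary alkyl, the more crowded outcome beside the quaternary ring carbon. It took the cationic rhodium centre to hold the alkene only moderately and to polarise it strongly, with the hydride made labile by a strongly donating phosphorus lying opposite or near it, and it foresaw a low barrier as little reorganisation was needed. It added a little for the phenyl groups of the chelate pressing on the ring as C3 tightened onto the metal, though it reckoned that weakly held methanol could shift to relieve that. It judged the step downhill, a strong carbon-hydrogen bond and a metal-carbon bond replacing a metal-hydrogen bond and the alkene pi bond, yet only moderately, as the unsaturated, hindered product gained partial compensation from an agostic contact or a nearby sulfur or oxygen. It pictured an early saddle point with H1 bridging Rh1 and C6, and Rh1-H1 stretched only a little.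

B: What did the calculation find?

A: C6-H1 forms, and Rh1-H1 and Rh1-C6 pass into an agostic contact. Though it is not drawn, at the end H1 and C6 are still held by Rh1, an agostic contact. The second hydride stays on Rh1, and C3 ends as the alkyl carbon on the metal. The ring, its hydroxymethyl and the thymine come through the step untouched.

B: Which lengths carry that?

A: In the reactant form Rh1-H1 is 1.57 Å, at the transition state 1.61 Å, in the product form 1.85 Å. The forecast of 1.66 Å for Rh1-H1 at the saddle point lay 0.05 Å too long. Rh1-C6 is 2.22 Å at the saddle point, against 2.27 Å in the reactant form and 2.30 Å in the product form. C6-H1 is 1.18 Å in the product form. The saddle-point length of C6-H1 is left out, as the method fixes it less well.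

B: And the frame around those atoms?

A: C3-C6 is 1.37 Å in the reactant form, 1.42 Å at the saddle and 1.50 Å in the product form. At the saddle point Rh1-C3 is 2.16 Å, in the product form 2.07 Å. Rh1-P4 moves from 2.39 Å through 2.34 Å at the saddle to 2.24 Å. Rh1-P5 passes from 2.26 Å in the reactant form to 2.31 Å at the transition state and to 2.35 Å in the product form. At the transition state the angle C3-Rh1-H1 comes to about 80°; it is about 100° in the reactant form and 69° in the product form.

B: What of the energies?

A: OrbMol v2 aims to copy ωB97M-V/def2-TZVPD; a small network taught at that level on similar steps corrected the electronic energies. The electronic energies hold no zero-point energy, and a hydrogen moves in this step. Energies are gas-phase electronic energy, counted from the first minimum. The path climbs over an activation barrier of 3.7 kcal/mol. A single initial conformer lies behind the barrier. On the barrier the forecaster gave 8.0 kcal/mol, which is 4.3 kcal/mol too high. The second minimum sits 2.4 kcal/mol below the first. The guess for end minus start, -7.0 kcal/mol, proved 4.6 kcal/mol too low. The product form faces a return barrier of 6.1 kcal/mol.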